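`CC(C)/[CH:2]=[CH:4]/[CH2:3][O:5][C:1](N(C)C)=[S:8]`

Two bonds have to change on this board: S8-C2 has to be made and O5-C3 has to be broken, and we write the whole change out as `CC(C)/[CH:2]=[CH:4]/[CH2:3][O:5][C:1](N(C)C)=[S:8]>>CC(C)[C@@H:2]([CH:4]=[CH2:3])[S:8][C:1](N(C)C)=[O:5]`. As drawn, from left to right, this step is a [3,3] rearrangement of an O-allylic thiono compound to the S-allylic thiolo compound, drawn as one step.

Let us read the left side slowly. C1 carries the dimethylamino group and is joined to O5 by a single bond and to S8 by a double bond. O5 is tied to C3, a methylene end. C3 is joined to C4, and C4 has a double bond to C2, which bears the isopropyl group. Going across to the right side, C1-O5 rises to a double bond and S8-C1 drops to a single bond. In the carbon chain, C3-C4 rises to a double bond and C4-C2 drops to a single bond. At the saddle point the reacting atoms, S8, C1, O5, C3, C4 and C2, form a ring of six atoms, a chair.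

The saddle point and the minima on both sides are optimised at B3LYP-D3(BJ)/def2-SVP in the gas phase, and every other level on our list is a single point on those structures. What do we want to know? How high is the barrier at each level? What is the reaction energy at each level? How far does each level stand from the geometry's own?

One convention for the board: what follows is electronic energy at B3LYP-D3(BJ)/def2-SVP in the gas phase, with each barrier counted from the reactant at its lowest located minimum, wherever nothing else is named. We begin at home, where the calculation finds a 26.4 kcal/mol barrier above the reactant at its lowest located minimum, in electronic energy at B3LYP-D3(BJ)/def2-SVP in the gas phase. What comes out with the dispersion term left off? We get a 29.7 kcal/mol barrier above the reactant at its lowest located minimum, in electronic energy at B3LYP/def2-SVP//B3LYP-D3(BJ)/def2-SVP in the gas phase. And with a change of basis set? Here the saddle point stands at a 25.2 kcal/mol barrier above the reactant at its lowest located minimum, in electronic energy at B3LYP-D3(BJ)/def2-TZVP//B3LYP-D3(BJ)/def2-SVP in the gas phase. What about a change to another functional on that basis set? That single point comes to a 28.7 kcal/mol barrier above the reactant at its lowest located minimum, in electronic energy at PBE0-D3(BJ)/def2-TZVP//B3LYP-D3(BJ)/def2-SVP in the gas phase. One level remains on our list, and it brings a 33.4 kcal/mol barrier above the reactant at its lowest located minimum, in electronic energy at ωB97X-D/def2-SVP//B3LYP-D3(BJ)/def2-SVP in the gas phase.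

Now the reaction energies, in the same order. We start again from the geometry's own level, with a reaction energy that comes to -9.8 kcal/mol between the reactant and the product, each at its lowest located minimum, in electronic energy at B3LYP-D3(BJ)/def2-SVP in the gas phase. The next entry on the board is a reaction energy that comes to -7.3 kcal/mol between the reactant and the product, each at its lowest located minimum, in electronic energy at B3LYP/def2-SVP//B3LYP-D3(BJ)/def2-SVP in the gas phase. Beside it we write a reaction energy that comes to -11.4 kcal/mol between the reactant and the product, each at its lowest located minimum, in electronic energy at B3LYP-D3(BJ)/def2-TZVP//B3LYP-D3(BJ)/def2-SVP in the gas phase. The entry after that is a reaction energy that comes to -11.5 kcal/mol between the reactant and the product, each at its lowest located minimum, in electronic energy at PBE0-D3(BJ)/def2-TZVP//B3LYP-D3(BJ)/def2-SVP in the gas phase. To close the column we have a reaction energy that comes to -9.1 kcal/mol between the reactant and the product, each at its lowest located minimum, in electronic energy at ωB97X-D/def2-SVP//B3LYP-D3(BJ)/def2-SVP in the gas phase.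

Now we set the barriers against the geometry's own level. What is the share of the dispersion term? At B3LYP-D3(BJ)/def2-SVP, in electronic energy, the D3(BJ) dispersion term lowers the barrier, counted from the reactant at its lowest located minimum, by 3.3 kcal/mol. Next comes the change of basis set. With B3LYP-D3(BJ)/def2-SVP as the reference, B3LYP-D3(BJ)/def2-TZVP//B3LYP-D3(BJ)/def2-SVP gives a barrier, counted from the reactant at its lowest located minimum, that is 1.2 kcal/mol lower, in electronic energy in the gas phase. We move along the board to the other functional on that basis set. With B3LYP-D3(BJ)/def2-SVP as the reference, PBE0-D3(BJ)/def2-TZVP//B3LYP-D3(BJ)/def2-SVP gives a barrier, counted from the reactant at its lowest located minimum, that is 2.3 kcal/mol higher, in electronic energy in the gas phase. The last entry remains. With B3LYP-D3(BJ)/def2-SVP as the reference, ωB97X-D/def2-SVP//B3LYP-D3(BJ)/def2-SVP gives a barrier, counted from the reactant at its lowest located minimum, that is 7.0 kcal/mol higher, in electronic energy in the gas phase.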